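Which bonds have to change in `CC(C)(C)c1c(Cl)nc(cn1)C(=O)Nc1cc(cc([c:1]1)OC[CH:9]=[CH2:8])Cl>>[c:1]12[C@H:9](COc1cc(Cl)cc2NC(c1nc(Cl)c(nc1)C(C)(C)C)=O)[CH2:8]`? C9-C1 has to form, and it is the one new bond in the drawing. No bond has to break. C8-C9 turns into a single bond. The drawing shows a closure of a five-membered ring by an aryl radical onto an allyl group.

What sits at the reacting atoms? C1 is the ring carbon that carries the unpaired electron in the reactant, and its two ring neighbours bear the amide nitrogen and the allyl oxygen. C9 is the inner alkene carbon, bonded to the methylene next to that oxygen, and C8 is the terminal methylene. In the product, C8 carries the unpaired electron, on a methylene end outside the new ring.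

A sceptic wants the geometry before anything else. The reactant has C8-C9 at 1.32 Å at the reactant end. How far apart are C9 and C1 in the transition structure, and what has happened to the double bond there? The computation finds C9-C1 at 2.37 Å in the transition state, alongside C8-C9 at 1.34 Å at the transition state. And in the product? The optimised structure has C9-C1 of length 1.52 Å in the path's last minimum, alongside C8-C9 at 1.48 Å at the path's end.

Lengths say nothing about cost, so energies have to be asked for separately. For these, counting starts at the starting minimum, in gas-phase electronic energy. A neural network potential named OrbMol v2 provided the energies and structures.

How high is the climb to that transition state? The calculation gives a barrier that comes to 1.1 kcal/mol. And where does the step finish? Its balance is a -36.4 kcal/mol reaction energy between the path's two minima. The path started from one initial conformer. The potential was built to copy ωB97M-V with def2-TZVPD.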